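Groups at the reacting atoms, straight off the drawing: a ring nitrogen with an aryl group on the carbon next to it, and a peroxide oxygen that holds a hydrogen and has an acetyl group on its neighbouring oxygen: `Fc1cc(F)cc(-c2cccc[n:5]2)c1.C[C:1](=[O:6])[O:4][OH:2]>>Fc1cc(F)cc(-c2cccc[n+:5]2[O-:2])c1.C[C:1]([OH:6])=[O:4]`.

The step drawn here, read from left to right, is an oxidation of a pyridine at nitrogen to its N-oxide by a peracid.

N5 is the ring nitrogen of the pyridine, a six-membered ring with N5 as its one heteroatom. It bears no hydrogen and no substituent. One carbon next to N5 carries the aryl group, a phenyl ring with two fluorines, each meta to the carbon joined to the pyridine; the other carbon next to N5 carries a hydrogen. In the peracid, C1 has a methyl group, a double bond to O6 and a single bond to O4, and O4 is joined to O2, which holds H2. Now the changes. N5-O2 forms and O2-O4 breaks: O2 passes from O4 to N5. O2-H2 breaks and H2-O6 forms: H2 passes from O2 to O6, the carbonyl oxygen of the same molecule. C1-O6 drops to a single bond, and O4-C1 rises to a double bond. On the product side, N5 carries a formal plus charge and O2 a formal minus charge, with N5 as the only bonding partner of O2.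

The level is B3LYP-D3(BJ)/def2-SVP throughout, and the kind of energy is electronic; the structures are the gas-phase ones throughout, and a solvent model is laid on them in single-point calculations; each barrier stands above the separated molecules. The barrier of this step is 12.4 kcal/mol in the gas phase, 8.2 kcal/mol in a conductor-like polarizable continuum model of acetonitrile: a change of -4.2 kcal/mol. Looking at all 56 counted steps of this class, the shifts centre on a median of -4.6 kcal/mol, with eight of ten inside -5.3 kcal/mol to -3.6 kcal/mol; this step is one of the counted; it lies within that span. Turning to a further step of this class, the class's rule gives that step's barrier in the conductor-like model of acetonitrile as the one in the gas phase less 4.6 kcal/mol, the margin being 1.0 kcal/mol, the span's greatest distance from the median; the margin is on the shift alone, not on how true the continuum model is. For the step at hand, 12.4 kcal/mol less 4.6 kcal/mol gives 7.8 kcal/mol, while the conductor-like model of acetonitrile gives 8.2 kcal/mol, and that leaves 0.4 kcal/mol, inside the margin; with nothing taken off the gap would be 4.2 kcal/mol. This step's gas-phase barrier is better taken from ωB97M-V/def2-TZVP, which on the same geometries gives 24.0 kcal/mol.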